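Which bonds change when the nitrile oxide and the nitroalkene react in `C=C[C:5]#[N+:6][O-:3].O=[N+]([O-])/[CH:2]=[CH:7]/C1CC1>>C=C[C:5]1=[N:6][O:3][C@H:7](C2CC2)[C@H:2]1[N+](=O)[O-]`, and how high is the barrier of this step?

Two bonds have to be made: C5-C2 forms from the nitrile carbon of the nitrile oxide to the alkene carbon that bears the nitro group, and O3-C7 forms from the oxygen of the nitrile oxide to the alkene carbon that bears the cyclopropyl ring. No bond breaks as drawn. C5-N6, drawn as a triple bond, drops to a double bond. C2-C7, the double bond of the alkene, drops to a single bond.

In the nitrile oxide the chain runs C5, N6, O3, with a vinyl group on C5, a formal positive charge on N6 and a formal negative charge on O3. Its two ends, C5 and O3, are the atoms that take up the new bonds. In the nitroalkene, C2 and C7 each carry one hydrogen, and the nitro group and the cyclopropyl ring stand trans across C2-C7 as drawn. The nitrile oxide brings three atoms and the alkene brings two, so a ring closes. At the transition state the reacting atoms form a ring of five atoms: C5, N6, O3, C7 and C2.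

The product is a five-membered ring, an isoxazoline, in which C5 is doubly bonded to N6, N6 is joined to O3, O3 to C7, C7 to C2, and C2 to C5. The formal charges on N6 and O3 are gone in the drawn product, while the nitro group keeps its own. C7 carries the cyclopropyl ring and C2 the nitro group, and the vinyl group stays on C5 with its double bond intact. C7 and C2 are stereocentres in the product as drawn, each still with one hydrogen.

No structure was relaxed in a solvent: each number there rests on single points at the gas-phase geometries and is set against the gas phase; energies are electronic, at B3LYP-D3(BJ)/def2-SVP, the barrier counted from the complex of the two partners; 0.5 kcal/mol or less counts as about the same. The calculation finds a barrier of 18.1 kcal/mol in the gas phase for this step. The conductor-like model lowers the barrier by 0.8 kcal/mol in acetonitrile and lowers it by 0.5 kcal/mol in toluene: the second counts as about the same as in the gas phase. SMD lowers the barrier by 0.6 kcal/mol in acetonitrile and raises it by 0.3 kcal/mol in toluene: the second counts as about the same as in the gas phase. Between the conductor-like model and SMD the barrier differs most for toluene: by 0.8 kcal/mol, SMD's being the higher. The charges are IAO charges. The labelled atoms are C5, N6 and O3 of the nitrile oxide and C2 and C7 of the alkene: C5-C2 forms, O3-C7 forms, C5-N6 drops to a double bond and C2-C7 drops to a single bond. At the transition state the labelled atoms bear 0.14 e less charge, signs aside, than at the reactant end of the path. Of every 100 steps computed alike whose labelled atoms bear over 0.10 e less charge, signs aside, at the transition state, acetonitrile in the conductor-like model lowers the barrier in 31, leaves it about the same in 36 and raises it in 33: this step is one of the 31 with the lower barrier; in SMD acetonitrile lowers this step's barrier.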